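I begin with the drawing: `CC(=O)N[c:3]1o[cH:6][cH:4][cH:2]1.COC(=O)C[CH:7]=[O:8]>>COC(=O)C[C@@H:7]1[C@:3]2(NC(C)=O)O[C@@H:6]([CH:4]=[CH:2]2)[O:8]1`. C3 is a ring carbon of the furan, and it carries the acetamido group. It sits next to the ring oxygen. C6 is the other carbon next to that oxygen, and it carries a hydrogen. C7 is the aldehyde carbon, O8 is its oxygen, and a methylene joins C7 to the ester group. Two bonds form: C3-C7 and C6-O8. C7-O8 drops to a single bond. C3-C2 and C4-C6 each drop to a single bond, and C2-C4 rises to a double bond.

As drawn, from left to right, this step is a hetero-Diels-Alder reaction of a diene with a heterodienophile.

Now the expectation from the structures. The forecaster reasoned that the acetamido group would push electron density into the furan ring. It thought this push would allow a rather weak aldehyde to react at all. The forecaster judged that the ester group would help inductively alone. The furan would have to give up its ring stabilization. The forecaster argued that a fairly weak acetal carbon-oxygen bond would replace a strong carbonyl pi bond. The forecaster expected a barrier that the push could bring within reach. It concluded that the energy gain should be limited and that the step should still run downhill.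

Now I need energies. Unless something else is named, barriers are counted from the separated molecules and given in electronic energy, in the gas phase, at ωB97M-V/def2-TZVP//B3LYP-D3(BJ)/def2-SVP. I take the bare electronic barrier. The calculation gives a 19.7 kcal/mol barrier in electronic energy above the separated molecules at ωB97M-V/def2-TZVP//B3LYP-D3(BJ)/def2-SVP in the gas phase. The blind forecast of 21.0 kcal/mol for the barrier in electronic energy above the separated molecules at ωB97M-V/def2-TZVP//B3LYP-D3(BJ)/def2-SVP in the gas phase came out 1.3 kcal/mol too high, which counts as a hit.

I go through the kinds of energy. Zero-point energy is the vibrational energy that a molecule keeps even in its lowest state. With it, the climb comes out as a 21.9 kcal/mol barrier in electronic energy with zero-point energy above the separated molecules at ωB97M-V/def2-TZVP//B3LYP-D3(BJ)/def2-SVP in the gas phase. Enthalpy brings a 20.8 kcal/mol barrier in enthalpy above the separated molecules at ωB97M-V/def2-TZVP//B3LYP-D3(BJ)/def2-SVP in the gas phase. For free energy I take the harmonic treatment and get a 36.7 kcal/mol barrier in free energy (harmonic, 1 atm) above the separated molecules at ωB97M-V/def2-TZVP//B3LYP-D3(BJ)/def2-SVP in the gas phase. Treating the low modes after Grimme gives a 37.0 kcal/mol barrier in free energy (low modes after Grimme, 1 atm) above the separated molecules at ωB97M-V/def2-TZVP//B3LYP-D3(BJ)/def2-SVP in the gas phase. The standard state is my last switch. Harmonic free energy in that state stands at a 34.8 kcal/mol barrier in free energy (harmonic, 1 M) above the separated molecules at ωB97M-V/def2-TZVP//B3LYP-D3(BJ)/def2-SVP in the gas phase. With the low modes treated, I have a 35.1 kcal/mol barrier in free energy (low modes after Grimme, 1 M) above the separated molecules at ωB97M-V/def2-TZVP//B3LYP-D3(BJ)/def2-SVP in the gas phase.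

Now the zero of the count. So far I have counted from the separated molecules. The two partners can also sit together as a complex, the minimum at the reactant end of the path. From that complex I read a 29.2 kcal/mol barrier in electronic energy above the complex of the two partners at ωB97M-V/def2-TZVP//B3LYP-D3(BJ)/def2-SVP in the gas phase. In free energy, the same complex gives a 32.5 kcal/mol barrier in free energy (harmonic, 1 M) above the complex of the two partners at ωB97M-V/def2-TZVP//B3LYP-D3(BJ)/def2-SVP in the gas phase.

Where does the step lead? The path shows a 5.3 kcal/mol reaction energy in electronic energy between the minima at the two ends of the path at ωB97M-V/def2-TZVP//B3LYP-D3(BJ)/def2-SVP in the gas phase. I also note a 12.1 kcal/mol reaction energy in electronic energy between the minima at the two ends of the path at B3LYP-D3(BJ)/def2-SVP in the gas phase. The two sides show a -4.3 kcal/mol reaction energy in electronic energy between the separate, relaxed molecules of the two sides at ωB97M-V/def2-TZVP//B3LYP-D3(BJ)/def2-SVP in the gas phase. The blind forecast of -9.0 kcal/mol for the reaction energy in electronic energy between the separate, relaxed molecules of the two sides at ωB97M-V/def2-TZVP//B3LYP-D3(BJ)/def2-SVP in the gas phase came out 4.7 kcal/mol too low.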